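I read the drawing before anything else. I look at the reacting atoms in `FC(F)(F)/[CH:5]=[CH:2]/[CH:6]=[CH2:8].CO/[CH:9]=[CH:4]/C=O>>CO[C@H:9]1[C@@H:5](C(F)(F)F)[CH:2]=[CH:6][CH2:8][C@@H:4]1C=O`. In the left-hand molecule, C5 carries the trifluoromethyl group, while C8 is a bare methylene end. In the other molecule, C9 carries the methoxy group and C4 carries the formyl group. Now I compare the two sides. Two bonds form: C8-C4 and C5-C9. C6-C2 rises to a double bond. C8-C6 drops to a single bond. C2-C5 drops to a single bond. C4-C9 drops to a single bond. The product holds a ring of six carbons, with C9, C5, C2, C6, C8 and C4 in that order around it.

The step drawn here, read from left to right, is a Diels-Alder reaction.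

Next I fix the structures. The saddle point and the minima on both sides were optimised at B3LYP-D3(BJ)/def2-SVP in gas phase. At the saddle point, the reacting atoms form a ring of six atoms, and its shape is exo, with the formyl group s-cis to the C4-C9 double bond. Every other level is a single point on those geometries.

That leaves three open questions. What does each other level do to the barrier? How high is the barrier at each level? What is the reaction energy at each level?

I settle the count before I take any number: unless something else is named, barriers are counted from the separated molecules and given in electronic energy, in the gas phase, at B3LYP-D3(BJ)/def2-SVP.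

I take the shifts one level at a time, beginning with the same basis set. In electronic energy in the gas phase, the change from B3LYP-D3(BJ)/def2-SVP to B3LYP/def2-SVP//B3LYP-D3(BJ)/def2-SVP raises the barrier, counted from the separated molecules, by 11.7 kcal/mol. Now I turn to another name on the list, in its smaller basis set form. Here, in electronic energy in the gas phase, the change from B3LYP-D3(BJ)/def2-SVP to M06-2X/6-31G(d)//B3LYP-D3(BJ)/def2-SVP raises the barrier, counted from the separated molecules, by 1.2 kcal/mol. I keep that name and change the basis set. Then, in electronic energy in the gas phase, the change from B3LYP-D3(BJ)/def2-SVP to M06-2X/def2-TZVP//B3LYP-D3(BJ)/def2-SVP raises the barrier, counted from the separated molecules, by 6.7 kcal/mol. I move to the next name. Next, in electronic energy in the gas phase, the change from B3LYP-D3(BJ)/def2-SVP to ωB97M-V/def2-TZVP//B3LYP-D3(BJ)/def2-SVP raises the barrier, counted from the separated molecules, by 7.4 kcal/mol. One level remains. Finally, in electronic energy in the gas phase, the change from B3LYP-D3(BJ)/def2-SVP to ωB97X-D/6-311+G(d,p)//B3LYP-D3(BJ)/def2-SVP raises the barrier, counted from the separated molecules, by 7.4 kcal/mol.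

Now for the barriers themselves, in the same order. Level after level on the same structures (the saddle point and the minima on both sides, from B3LYP-D3(BJ)/def2-SVP), the barrier in electronic energy above the separated molecules in the gas phase reads 17.8 kcal/mol at B3LYP-D3(BJ)/def2-SVP, 29.5 kcal/mol at B3LYP/def2-SVP, 19.0 kcal/mol at M06-2X/6-31G(d), 24.5 kcal/mol at M06-2X/def2-TZVP, 25.2 kcal/mol at ωB97M-V/def2-TZVP and 25.2 kcal/mol at ωB97X-D/6-311+G(d,p).

The reaction energies remain, and I keep the same order of levels. The calculation starts me with a reaction energy that comes to -35.8 kcal/mol between the separate, relaxed molecules of the two sides, in electronic energy at B3LYP-D3(BJ)/def2-SVP in the gas phase. Next comes a reaction energy that comes to -26.1 kcal/mol between the separate, relaxed molecules of the two sides, in electronic energy at B3LYP/def2-SVP//B3LYP-D3(BJ)/def2-SVP in the gas phase. Then I write down a reaction energy that comes to -43.1 kcal/mol between the separate, relaxed molecules of the two sides, in electronic energy at M06-2X/6-31G(d)//B3LYP-D3(BJ)/def2-SVP in the gas phase. After that I note a reaction energy that comes to -34.4 kcal/mol between the separate, relaxed molecules of the two sides, in electronic energy at M06-2X/def2-TZVP//B3LYP-D3(BJ)/def2-SVP in the gas phase. I add a reaction energy that comes to -36.8 kcal/mol between the separate, relaxed molecules of the two sides, in electronic energy at ωB97M-V/def2-TZVP//B3LYP-D3(BJ)/def2-SVP in the gas phase. I close with a reaction energy that comes to -36.7 kcal/mol between the separate, relaxed molecules of the two sides, in electronic energy at ωB97X-D/6-311+G(d,p)//B3LYP-D3(BJ)/def2-SVP in the gas phase.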